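Bonds to track in `C[C:8](C)=[C:2]=O.CCC[CH:3]=[O:5]>>CCC[C@@H:3]1[C:8](C)(C)[C:2](=O)[O:5]1`: C8-C3 and C2-O5 form, and C8-C2 drops to a single bond, as does C3-O5. One molecule is dimethylketene, with two cumulated double bonds: C2 is its central carbon, double-bonded to C8 on one side and to its own oxygen on the other, and C8 is the end carbon. The other molecule is butanal, with C3 as the aldehyde carbon and O5 as the aldehyde oxygen. Neither molecule has a ring or a formal charge. Note for later: the two methyl groups stand on C8, and C3 carries a propyl chain and one hydrogen. C2 carries no group of its own, just its two double bonds. New in the product is a four-membered ring with one oxygen in it. C8 now has four carbon neighbours, C3 is a stereocentre bearing O5, and C2 is the carbonyl carbon of a ring ester, joined to O5.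

The numbers of 43 reactions of our own computing, each, as drawn, a [2+2] cycloaddition of a ketene with a carbonyl compound to a beta-lactone, stand together on a card (a summary in numbers, counted over reactions of one class) of this reaction's class; all of them pair dichloroketene, or a ketene with a methyl group and a further group on its end carbon, with an aliphatic aldehyde. A barrier counts from the separated molecules; all energies are electronic, at ωB97M-V/def2-TZVP//B3LYP-D3(BJ)/def2-SVP in the gas phase. From 14.8 kcal/mol to 26.1 kcal/mol run the middle eight tenths of the card's barriers; the median of all is 20.5 kcal/mol. As an estimate for a member left out, the median of the others has a mean absolute error of 3.4 kcal/mol; for 37% of the members it lies within two kcal/mol. Made without this reaction, the estimate is 20.3 kcal/mol. Calculated, this reaction's barrier is 26.4 kcal/mol. The range of eight in ten of the card's barriers has this one over its upper end. 6.1 kcal/mol too low: so the estimate came out, a miss larger than the card's mean error of 3.4 kcal/mol. At the saddle point, C8-C3 measures 2.11 Å to 2.60 Å in eight of ten of the card's reactions, 2.39 Å by the card's estimate and 2.53 Å in the calculation; C2-O5 measures 1.58 Å to 2.08 Å in eight of ten of the card's reactions, 1.86 Å by the card's estimate and 1.66 Å in the calculation.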